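In `Cl[C:3]1=[CH:9][CH:5]=[CH:1]C1` the diene sits in a five-membered ring, with a chlorine atom on the terminus C3 and a hydrogen on the other terminus C1. In `O=C1[CH:2]=[CH:4]C(=O)C(Cl)=C1` the reacting double bond C2-C4 carries only hydrogens, each of its carbons stands next to a carbonyl group, and the second chlorine sits on the other ring double bond. Two bonds form, C3-C2 and C1-C4. C3-C9, C5-C1 and C2-C4 each drop to a single bond, and C9-C5 rises to a double bond, giving `O=C1C(Cl)=CC(=O)[C@H]2[C@@H]1[C@H]1C=C[C@]2(Cl)C1`. The reacting atoms form a ring of six atoms at the endo transition state.

The forecaster reasoned that a dienophile flanked by two carbonyl groups and a diene already fixed in its reactive shape should meet at small cost. It thought that the chlorine on C3 would weaken the diene somewhat, and that the chlorine on the quinone would matter only slightly. For the reaction energy the forecaster argued that the exchange of two pi bonds for two sigma bonds should release much energy, and that the bicyclic frame and the lost conjugation of the quinone would take some of it back.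

A convention comes before any number: barriers are counted from the separated molecules; unless something else is named they are given in electronic energy, in the gas phase, at ωB97M-V/def2-TZVP//B3LYP-D3(BJ)/def2-SVP. For this saddle point the calculation finds an 8.3 kcal/mol barrier in electronic energy above the separated molecules at ωB97M-V/def2-TZVP//B3LYP-D3(BJ)/def2-SVP in the gas phase. The blind forecast of 13.0 kcal/mol for the barrier in electronic energy above the separated molecules at ωB97M-V/def2-TZVP//B3LYP-D3(BJ)/def2-SVP in the gas phase came out 4.7 kcal/mol too high. The product side lies at a -28.3 kcal/mol reaction energy in electronic energy between the separate, relaxed molecules of the two sides at ωB97M-V/def2-TZVP//B3LYP-D3(BJ)/def2-SVP in the gas phase. On the energy of reaction, the blind forecast of -30.0 kcal/mol for the reaction energy in electronic energy between the separate, relaxed molecules of the two sides at ωB97M-V/def2-TZVP//B3LYP-D3(BJ)/def2-SVP in the gas phase came out 1.7 kcal/mol too low, which counts as a hit.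

The same saddle point carries other numbers once the kind of energy changes. Including the vibrational ground level leads to a 10.0 kcal/mol barrier in electronic energy with zero-point energy above the separated molecules at ωB97M-V/def2-TZVP//B3LYP-D3(BJ)/def2-SVP in the gas phase. The enthalpy of activation is the difference in enthalpy between the transition state and the reactants, that is, the electronic energy together with zero-point and thermal terms. Here it amounts to a 9.3 kcal/mol barrier in enthalpy above the separated molecules at ωB97M-V/def2-TZVP//B3LYP-D3(BJ)/def2-SVP in the gas phase. The next kind of energy yields a 23.9 kcal/mol barrier in free energy (harmonic, 1 atm) above the separated molecules at ωB97M-V/def2-TZVP//B3LYP-D3(BJ)/def2-SVP in the gas phase. With the other treatment of the low modes one obtains a 24.5 kcal/mol barrier in free energy (low modes after Grimme, 1 atm) above the separated molecules at ωB97M-V/def2-TZVP//B3LYP-D3(BJ)/def2-SVP in the gas phase. The change of standard state leaves a 22.0 kcal/mol barrier in free energy (harmonic, 1 M) above the separated molecules at ωB97M-V/def2-TZVP//B3LYP-D3(BJ)/def2-SVP in the gas phase.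

The geometries can also be kept while the level changes: the barrier in electronic energy above the separated molecules in the gas phase, always with the saddle point and the minima on both sides as optimised at B3LYP-D3(BJ)/def2-SVP, comes to 2.9 kcal/mol at B3LYP-D3(BJ)/def2-SVP, 5.1 kcal/mol at M06-2X/6-31G(d), -0.4 kcal/mol at PBE0-D3(BJ)/def2-SVP, 11.5 kcal/mol at ωB97X-D/def2-TZVP and 8.3 kcal/mol at ωB97M-V/def2-TZVP. Against the level of the geometry, going from B3LYP-D3(BJ)/def2-SVP to ωB97X-D/def2-TZVP//B3LYP-D3(BJ)/def2-SVP, in electronic energy in the gas phase, raises the barrier, counted from the separated molecules, by 8.6 kcal/mol. Likewise, going from B3LYP-D3(BJ)/def2-SVP to PBE0-D3(BJ)/def2-SVP//B3LYP-D3(BJ)/def2-SVP, in electronic energy in the gas phase, lowers the barrier, counted from the separated molecules, by 3.3 kcal/mol. The media come next: going from the gas phase to a conductor-like polarizable continuum model of acetonitrile at B3LYP-D3(BJ)/def2-SVP, in electronic energy, lowers the barrier, counted from the separated molecules, by 1.7 kcal/mol. In the other model of that solvent, going from the gas phase to the SMD (solvation model based on density) continuum model of acetonitrile at B3LYP-D3(BJ)/def2-SVP, in electronic energy, moves the barrier, counted from the separated molecules, by 0.2 kcal/mol, which counts as about the same. For toluene, going from the gas phase to the SMD (solvation model based on density) continuum model of toluene at B3LYP-D3(BJ)/def2-SVP, in electronic energy, raises the barrier, counted from the separated molecules, by 1.1 kcal/mol.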